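What barrier does the step `C[n:9]1[n:5][n:4][c:3](-c2ccc(-c3ccncc3)o2)[n:1]1>>C[N-:9][N+:1]#[C:3]c1ccc(-c2ccncc2)o1.[N:5]#[N:4]` have, and what does its transition state look like?

Seeing the structures, the forecaster reasoned that the step would trade an aromatic ring for a high-energy dipole. As drawn, from left to right, this step is a loss of dinitrogen from a 2,5-disubstituted tetrazole to a nitrile imine. The drawn reactant is a five-membered ring of four nitrogen atoms and one carbon. N9 bears the methyl group, and C3 bears a furan ring that in turn carries a pyridine ring. C3-N4 and N9-N5 break, N4 and N5 leave as dinitrogen, and N9, N1 and C3 stay joined as an open chain.

The forecaster reasoned that the aromatic character would have to be paid for before the triple bond between N5 and N4 developed. It judged that this payment would govern the barrier. The forecaster expected the furyl group and the pyridyl ring beyond it to spread the positive charge developing at C3 and to ease the step somewhat. The forecaster mistakenly credited the methyl group on N9 with weak inductive help to the negative end; methyl's inductive effect is electron-donating and does not stabilise a negative charge. From these points the forecaster inferred a figure for the barrier. The forecaster concluded that the transition state would be late and that both breaking bonds would be stretched beyond their ring values. The forecaster argued that the aryl substituent would stabilise the cleavage of C3-N4 the most. It assumed that carbon-nitrogen bonds would stretch further before losing their bonding than nitrogen-nitrogen bonds. C3-N4 should therefore be the longer of the two at the transition state, and N9-N5 should trail it.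

Now the energies. The level is ωB97M-V/def2-TZVP//B3LYP-D3(BJ)/def2-SVP in the gas phase and the energies are given in electronic energy, unless something else is named; a barrier is counted from the reactant at its lowest located minimum. The calculation arrives at a reaction energy of 25.5 kcal/mol in electronic energy between the separate, relaxed molecules of the two sides at ωB97M-V/def2-TZVP//B3LYP-D3(BJ)/def2-SVP in the gas phase. For the climb itself, the computed path has a barrier in electronic energy above the reactant at its lowest located minimum at ωB97M-V/def2-TZVP//B3LYP-D3(BJ)/def2-SVP in the gas phase that comes to 51.9 kcal/mol. The blind forecast of 41.0 kcal/mol for the barrier in electronic energy above the reactant at its lowest located minimum at ωB97M-V/def2-TZVP//B3LYP-D3(BJ)/def2-SVP in the gas phase lies 10.9 kcal/mol under the calculated value.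

The question also asks for the geometry at the saddle point. In the optimised structures the carbon-nitrogen ring bond runs from a C3-N4 distance of 1.36 Å at the reactant end of the path to a C3-N4 distance of 1.81 Å at the transition state. The forecast of 2.05 Å for C3-N4 is 0.24 Å longer than the calculated value. The other breaking ring bond, the one at the methyl-bearing nitrogen, runs in the calculation from an N9-N5 distance of 1.33 Å at the reactant end of the path to an N9-N5 distance of 2.12 Å at the transition state. The forecast of 1.85 Å for N9-N5 is 0.27 Å shorter than the calculated value. The guess that C3-N4 would be the longer of the two, with N9-N5 trailing, does not hold.

For the electronic side of the answer, charges are IAO charges and bond orders are Wiberg bond orders in the IAO basis, at B3LYP-D3(BJ)/def2-SVP. What remains to be settled is how far the bonds have come at the saddle point. The two breaking bonds stand there at a bond order of 0.52 for C3-N4 at the transition state and a bond order of 0.35 for N9-N5. The bonds that stay in the two fragments show a bond order of 1.81 for C3-N1, a bond order of 2.50 for N5-N4 and a bond order of 1.44 for N1-N9. In terms of progress, C3-N4 has made 61% of its change in bond order, and N9-N5 has made 73% of its change in bond order. The two breaking bonds have made 67% of their change in bond order on average, with a synchronicity of 0.91 at the transition state. Along the path the bonds change in one stage. The blind forecast that the transition state would be late holds: the saddle point is late.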